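The forecaster could see the drawn structures, the bonds that change, and the method to be used. It could see no energy, no length and no bond order from the calculation. The reactant is `C=C[C@H](OC#N)c1ccccc1F` and the product is `O=C=NC/C=C/c1ccccc1F`; with labels on the reacting atoms the step reads `Fc1ccccc1[C@H:4]([CH:5]=[CH2:9])[O:7][C:3]#[N:1]>>Fc1ccccc1/[CH:4]=[CH:5]/[CH2:9][N:1]=[C:3]=[O:7]`.

What can be read off these drawings? C4 carries the fluorophenyl ring, the vinyl group made of C5 and C9, and the oxygen O7 of the cyanate group. N1 sits at the outer end of that group, beyond C3. In the product N1 is bonded to C9, and O7 has left C4. N1-C9 forms and O7-C4 breaks. C4-C5 rises to a double bond, and C5-C9 drops to a single bond. C3-O7 rises to a double bond, and N1-C3 drops to a double bond. The reacting atoms O7, C4, C5, C9, N1 and C3 close a ring of six atoms at the transition state.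

How high would the barrier be? The forecaster reasoned that the electrons shift around this ring with no charges separated outright. It thought the isocyanate to be much the more stable partner, so that the step should release a good deal of energy. The aryl ring on C4 was expected to steady the carbon as the oxygen leaves. The conjugation of the new double bond with that ring was expected to help as well. From all this the forecaster concluded that the barrier should be moderate.

Where on the path would the saddle point lie? The forecaster argued that a strong release of energy should push the transition state toward the reactant side. Both changing bonds were expected to be stretched beyond ordinary bonding distance there.

What lengths would the two bonds have? The forecaster reasoned that positive character growing on C4 would spread into the aryl ring, so that cleavage should run ahead of bond making. The breaking bond was expected to be the shorter of the two, and the forming bond was guessed to be only somewhat longer. The fluorine was thought to count for little, and the unsubstituted C9 should be open to the nitrogen.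

Now the calculation, beginning with geometry. The oxygen-carbon bond starts as O7-C4 at 1.48 Å at the reactant end of the path, and the optimised saddle point has O7-C4 at 1.99 Å at the transition state. For this breaking bond, the forecast of 2.02 Å for O7-C4 came out 0.03 Å too long, which counts as a hit.

The next question is the distance between nitrogen and the terminal carbon. At the saddle point the structure shows N1-C9 at 2.68 Å, to be set beside N1-C9 at 1.44 Å at the product end of the path. The blind forecast of 2.25 Å for N1-C9 at the transition state came out 0.43 Å too short.

How far have the bonds changed in electronic terms? A word on definitions: charges are IAO charges and bond orders are Wiberg bond orders in the IAO basis, at B3LYP-D3(BJ)/def2-SVP. On this scale the saddle point has O7-C4 with a bond order of 0.36 at the transition state and N1-C9 with a bond order of 0.10. Counted as progress, O7-C4 has covered 57% of the way to its product bond order, while N1-C9 has covered 10% of the way to its product bond order. Over both bonds, the two forming and breaking bonds have made 34% of their change in bond order on average. As to the place of the saddle point on the path, the blind forecast that the transition state would be early holds: the transition state is early.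

What remains is the height of the climb. For the energies, what follows is electronic energy at M06-2X/def2-TZVP on geometries from B3LYP-D3(BJ)/def2-SVP in the gas phase wherever nothing else is named, with each barrier counted from the reactant at its lowest located minimum. The step as a whole comes with a reaction energy of -29.0 kcal/mol in electronic energy between the separate, relaxed molecules of the two sides at M06-2X/def2-TZVP//B3LYP-D3(BJ)/def2-SVP in the gas phase. The climb to the six-atom ring comes out as a 16.6 kcal/mol barrier in electronic energy above the reactant at its lowest located minimum at M06-2X/def2-TZVP//B3LYP-D3(BJ)/def2-SVP in the gas phase. On that height, the blind forecast of 20.0 kcal/mol for the barrier in electronic energy above the reactant at its lowest located minimum at M06-2X/def2-TZVP//B3LYP-D3(BJ)/def2-SVP in the gas phase came out 3.4 kcal/mol too high.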